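The bonds to be made and broken are read from the reaction as drawn, `CC(C)/[CH:9]=[S+:5]/[O-:4].CC[C:1]#[CH:2]>>CC[C:1]1=[CH:2][O:4][S:5][C@H:9]1C(C)C`. As drawn, from left to right, this step is a 1,3-dipolar cycloaddition of a sulfine (a thiocarbonyl oxide) to an alkyne. This sulfine has two forms, and this step starts from the one with the larger group on carbon across from the oxygen; its barrier and reaction energy count from that form alone. The sulfine `CC(C)/[CH:9]=[S+:5]/[O-:4]` is a chain of three atoms, C9, S5 and O4, with a double bond C9-S5 and a single bond S5-O4; S5 carries the formal positive charge and O4 the formal negative charge. C9 bears one hydrogen and an isopropyl group. The alkyne `[CH:2]#[C:1]CC` has a terminal triple bond C1-C2; C2 bears one hydrogen and C1 an ethyl group. Two bonds form: C9-C1 joins the carbon end of the sulfine to the alkyne carbon with the ethyl group, and O4-C2 joins the oxygen end to the alkyne carbon with the hydrogen. No drawn bond breaks. C9-S5 drops to a single bond, and C1-C2 drops to a double bond. The product `CC[C:1]1=[CH:2][O:4][S:5][C@H:9]1C(C)C` is a five-membered ring of C1, C2, O4, S5 and C9 and carries no formal charges. Its C9 is a stereocentre with hydrogen, the isopropyl group, S5 and C1 as substituents, and the drawing gives it one configuration. Every structure stays as optimised in the gas phase; a solvent model changes the energy alone; every barrier is taken from the separated molecules; barriers are told in electronic energy, at B3LYP-D3(BJ)/def2-SVP. In the gas phase this step's barrier is 12.8 kcal/mol; in a conductor-like polarizable continuum model of acetonitrile it is 15.5 kcal/mol; that makes a shift of +2.7 kcal/mol. In the class as counted, 695 steps, a median shift of +3.1 kcal/mol is found, and a span of +1.5 kcal/mol to +4.2 kcal/mol for eight of ten; this step, itself counted, lies within that span. If a further step of this class is in question, the estimate of the barrier in the conductor-like model of acetonitrile is the value in the gas phase plus 3.1 kcal/mol, the margin being 1.6 kcal/mol, the farthest that the span runs from its median; no error of a continuum model is in that margin, only the spread of the shift; at 1.6 kcal/mol the margin is over half of the median's 3.1 kcal/mol: the rule says which way the barrier shifts rather than how far. On the present step 12.8 kcal/mol plus 3.1 kcal/mol comes out at 15.9 kcal/mol, beside 15.5 kcal/mol computed in the conductor-like model of acetonitrile, a distance of 0.4 kcal/mol, inside the margin; without the 3.1 kcal/mol of the rule the gap is 2.7 kcal/mol. A basis as small as def2-SVP describes oxidised sulfur poorly. With the geometries unchanged, a better level, ωB97M-V/def2-TZVP, gives this step a gas-phase barrier of 23.5 kcal/mol.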